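Start from the ring: at the saddle point of `C[C:6](C)=[CH:4]N.C=[C:1](C)[NH:5]N>>C=[C:1](C)[C:6](C)(C)[C@H:4](N)[NH:5]N` the reacting atoms C1, C6, C4 and N5, three carbons and one nitrogen, make up a ring of four atoms. The bonds that change in this step: a carbon-carbon bond forms, a carbon-nitrogen bond forms, a carbon-nitrogen bond breaks and a carbon-carbon double bond becomes a single bond; the members of its class, steps that start from two molecules, drawn from a public data set and recomputed here, share this pattern. The class takes in which changing bonds share an atom and leaves out all else in a structure; in size the members go up to 10 non-hydrogen atoms.

Note to self, the molecules as drawn. In `C[C:6](C)=[CH:4]N` C6 and C4 share the double bond. C6 carries two methyl groups, and C4 carries one hydrogen and an amino group. In `C=[C:1](C)[NH:5]N` C1 has a methyl group, a double bond to a methylene end and a single bond to N5. N5 carries one hydrogen and a terminal amino group, a hydrazine unit hanging on C1. Of the three reacting carbons, C4 is the one with a hydrogen on it.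

Now the changes, taken round the ring. C1-C6 forms, joining the two molecules at carbon. C6-C4 drops to a single bond. N5-C4 forms, a further link between the two molecules. N5-C1 breaks.

What is new in `C=[C:1](C)[C:6](C)(C)[C@H:4](N)[NH:5]N`: C1 has C6 where N5 stood. C6 has four carbon neighbours, namely C1, C4 and its two methyl groups. C4 bears its hydrogen, its amino group, C6 and N5, and it is a stereocentre as drawn. N5 has C4 as its carbon neighbour, next to its hydrogen and the terminal amino group.

In this class two molecules meet at the saddle point; its barriers here are measured from the separated molecules, at B3LYP-D3(BJ)/def2-SVP, gas phase, on that level's own geometries and harmonic frequencies. Vibrations keep half a quantum each even at absolute zero: the zero-point energy; its change on the way to the saddle point goes into the barrier. For this step the calculation gives 57.1 kcal/mol in electronic energy and 58.1 kcal/mol with zero-point energy: its correction is +1.0 kcal/mol. 210 of this class's steps give a median correction of +1.1 kcal/mol; their middle four fifths span +0.3 kcal/mol to +1.9 kcal/mol; the step told here lies inside that range. Adding 1.1 kcal/mol to the electronic barrier of each of these steps gave the one with zero-point energy to within 0.8 kcal/mol in at least four cases in five: the margin to keep. Tried on this step: 57.1 kcal/mol and 1.1 kcal/mol add up to 58.2 kcal/mol; the calculation gives 58.1 kcal/mol: 0.1 kcal/mol off, inside the margin.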